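`CC(=O)Oc1ccc(-[c:1]2[n:8][s:6][c:4](=O)[o:3]2)cc1`

A benzene ring sits on C1 and a carbonyl oxygen sits on C4 in the reaction as drawn: `CC(=O)Oc1ccc(-[c:1]2[n:8][s:6][c:4](=O)[o:3]2)cc1>>CC(=O)Oc1ccc([C:1]#[N+:8][S-:6])cc1.O=[C:4]=[O:3]`. The step drawn here, read from left to right, is a loss of carbon dioxide from a 1,3,4-oxathiazol-2-one to a nitrile sulfide.

The left side is one molecule, `CC(=O)Oc1ccc(-[c:1]2[n:8][s:6][c:4](=O)[o:3]2)cc1`. Its heterocycle is a five-membered ring: C1 is bonded to N8, N8 to S6, S6 to C4, C4 to O3, and O3 back to C1. C1 is the one ring atom that bears a carbon substituent, the benzene ring, and the position opposite C1 on that benzene ring carries an acetate ester through its phenol oxygen. C4 stands between S6 and O3 and carries the exocyclic oxygen, which has no label. N8 and S6 bear no substituent outside the ring.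

The right side has two molecules. One is the nitrile sulfide `CC(=O)Oc1ccc([C:1]#[N+:8][S-:6])cc1`, an open chain of C1, N8 and S6 attached to the benzene ring, with a formal positive charge on N8 and a formal negative charge on S6. The other is carbon dioxide, `O=[C:4]=[O:3]`, built from C4, O3 and the exocyclic oxygen.

Two ring bonds are gone on the product side: C1-O3 breaks and S6-C4 breaks. No pair of atoms that stood apart in the ring becomes bonded. C4-O3 rises to a double bond, and C1-N8, drawn double in the ring, is a triple bond in the product. C1 has two neighbours on the product side, the benzene carbon and N8, and C4 has two neighbours, both oxygen. S6 is a terminal atom, bonded to N8 alone.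

Each reaction energy is taken between the separate, relaxed molecules of the two sides; both levels are run on one set of geometries, from B3LYP-D3(BJ)/def2-SVP; all energies are electronic energies in the gas phase. This step's reaction energy is 14.7 kcal/mol at B3LYP-D3(BJ)/def2-SVP and 21.9 kcal/mol at ωB97M-V/def2-TZVP; that is a shift of +7.2 kcal/mol. Among the 261 steps counted for this class, the same change of level shifts the reaction energy by +7.5 kcal/mol in the median, by +6.1 kcal/mol to +9.0 kcal/mol in eight of ten; this step is among those counted and lies inside that span. On a further step of the class, the estimate of the reaction energy at ωB97M-V/def2-TZVP is the value at B3LYP-D3(BJ)/def2-SVP plus 7.5 kcal/mol; the margin is 1.5 kcal/mol, that span's farthest reach from its median; what the margin covers is the shift's spread among the counted steps, not the error of either level. For this step the rule yields 14.7 kcal/mol plus 7.5 kcal/mol, that is 22.2 kcal/mol, against 21.9 kcal/mol at ωB97M-V/def2-TZVP, 0.3 kcal/mol away, inside the margin.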